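In `O=CC[C@@H]1[NH:8][CH2:9]1>>O=CC[C@@H]1[NH2+:8][CH-:9]1`, the bond to be made is N8-H9 and the bond to be broken is C9-H9. In this step a hydrogen-nitrogen bond forms and a carbon-hydrogen bond breaks; the steps of its class, steps that start from one molecule, taken from two public data sets and computed anew, all share this pattern of bonds between the same elements. The sorting looks at the changing bonds and at which of them share an atom, at nothing beyond in the molecule; the members hold up to 9 non-hydrogen atoms.

What is the reactant? The reactant `O=CC[C@H]1[CH2:9][NH:8]1` is one neutral molecule built on a three-membered ring of N8, C9 and a further carbon. That further carbon is a stereocentre: it bears one hydrogen and a side chain, a methylene group joined to an aldehyde group, whose carbon has a double bond to oxygen.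

What sits at the reacting atoms? N8 has three bonds, two in the ring and one to a hydrogen. C9 bears two hydrogens, and H9 is one of them. C9 and N8 are ring neighbours, and each carries no formal charge.

What is new in the product? In `O=CC[C@H]1[CH-:9][NH2+:8]1`, N8-H9 is the new bond: N8 now bears two hydrogens and a formal positive charge. C9-H9 is lost, and C9 bears one hydrogen and a formal negative charge. The two opposite charges stand on neighbouring ring atoms.

In this class one molecule passes through the saddle point; its barriers here are measured from the minimum at the reactant end of the path, at B3LYP-D3(BJ)/def2-SVP, gas phase, on that level's own geometries and harmonic frequencies. Vibrations keep half a quantum each even at absolute zero: the zero-point energy; its change on the way to the saddle point goes into the barrier. The electronic barrier of this step, 67.3 kcal/mol, becomes 63.8 kcal/mol with zero-point energy: the correction amounts to -3.5 kcal/mol.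

In the 197 steps counted for this class the median correction is -3.7 kcal/mol, four in five from -4.3 kcal/mol to -3.2 kcal/mol; this step's correction lies inside that range. With only the electronic barrier of a further step in hand: take off 3.7 kcal/mol, keep 0.6 kcal/mol as margin; at least four of five counted steps lay inside. The rule's answer for this step is 63.6 kcal/mol, the calculated barrier 63.8 kcal/mol; they part by 0.2 kcal/mol: inside the margin.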